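`FC(F)(F)O[C@H:1]1[CH:5]=[CH:4][CH2:3]1`

Two paths open from one ring, and they part at the end, in the shape of the new alkene. The ring holds four carbons: C1 bears the trifluoromethoxy group and a hydrogen, C3 is a methylene, and C4 and C5 share the double bond. On the Z-alkene path it is drawn as `FC(F)(F)O[C@H:1]1[CH:5]=[CH:4][CH2:3]1`, on the E-alkene path as `FC(F)(F)O[C@@H:1]1[CH:5]=[CH:4][CH2:3]1`, the mirror-image form at C1. The hand drawn is arbitrary, and either enantiomer can take either path. Both paths open the ring at the same place. C1-C3 breaks. C1-C5 rises to a double bond, C4-C3 rises to a double bond, and C5-C4 drops to a single bond. Written in full, the Z-alkene path is `FC(F)(F)O[C@H:1]1[CH:5]=[CH:4][CH2:3]1>>FC(F)(F)O/[CH:1]=[CH:5]\[CH:4]=[CH2:3]` and the E-alkene path is `FC(F)(F)O[C@@H:1]1[CH:5]=[CH:4][CH2:3]1>>FC(F)(F)O/[CH:1]=[CH:5]/[CH:4]=[CH2:3]`.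

The list of bonds is the same on both paths, and the difference lies in the names. In `[CH2:3]=[CH:4]/[CH:5]=[CH:1]\OC(F)(F)F` the oxygen on C1 and the carbon C4 on C5 stand on the same side of the new double bond; in `C=C/C=C/OC(F)(F)F` they stand on opposite sides. That leaves three questions. Do the two products lie apart in energy? What barrier does each path have? And what differs between the two transition states?

Begin with the bond that breaks. C1 and C3 are its two ends, C1 with the oxygen on it and C3 with two hydrogens. Bond orders and charges come in here, and the charges are IAO charges and the bond orders are of Wiberg's kind, in the IAO basis, at B3LYP-D3(BJ)/def2-SVP. Where on each path does the transition state stand? The transition state is central in both paths. How much of its change has C1-C3 made there, and what charge does C1 carry? The two paths are about the same in the share of its change in bond order that C1-C3 has made and the charge on C1, all at the transition state.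

Now the products. Each opened form has the same chain of four carbons and the same trifluoromethoxy group, and the two differ only across C1-C5. Energies enter here, and the level is ωB97M-V/def2-TZVP//B3LYP-D3(BJ)/def2-SVP in the gas phase and the energies are given in electronic energy, unless something else is named; a barrier is counted from the reactant at its lowest located minimum. The reaction energy in electronic energy between the separate, relaxed molecules of the two sides at ωB97M-V/def2-TZVP//B3LYP-D3(BJ)/def2-SVP in the gas phase on the Z-alkene path, -7.8 kcal/mol, and that on the E-alkene path, -7.5 kcal/mol, are about the same.

Next come the saddle points themselves, reached from the closed ring. What barrier does each path have? From the Z-alkene path to the E-alkene path the barrier in electronic energy above the reactant at its lowest located minimum at ωB97M-V/def2-TZVP//B3LYP-D3(BJ)/def2-SVP in the gas phase goes down by 15.3 kcal/mol, from 47.4 kcal/mol to 32.1 kcal/mol. The E-alkene path is favoured over the Z-alkene path, of the paths computed. How far does this gap hang on the method of the energies? The barrier in electronic energy above the reactant at its lowest located minimum at B3LYP-D3(BJ)/def2-SVP in the gas phase on the E-alkene path, 28.7 kcal/mol, is lower than that on the Z-alkene path, 45.1 kcal/mol.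

One question remains, on what differs at the transition states. The atoms at the ends of the breaking bond are the place to look, and C1 has been dealt with. That leaves C3, the methylene end. What charge does it carry on each path? The charge on C3 at the Z-alkene transition state, -0.23 e, is more positive than that at the E-alkene transition state, -0.28 e. Does the charge on C3 at the transition state go along with the barrier? In this pair the lower barrier in electronic energy above the reactant at its lowest located minimum at ωB97M-V/def2-TZVP//B3LYP-D3(BJ)/def2-SVP in the gas phase goes with the more negative charge on C3 at the transition state.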